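Two four-membered ring ketones open here, `COC(OC)[C@H:9]1[C:8](=O)[CH:7]=[C:3]1c1ccccc1` and `O=[C:8]1[CH:7]=[C:3](c2ccccc2)[C@@H:9]1C(F)(F)F`. The ring atoms are C8, the carbonyl carbon, then C7, then C3, which carries a phenyl group, and C9. The two reactants differ in the group on C9: dimethoxymethyl in one, trifluoromethyl in the other. C8-C9 breaks, and C9 is thus an atom that gives up a bond, with the varied group sitting directly on it. C8-C7 and C3-C9 rise to double bonds, and C7-C3 drops to a single bond. The dimethoxymethyl member runs as `COC(OC)[C@H:9]1[C:8](=O)[CH:7]=[C:3]1c1ccccc1>>COC(OC)/[CH:9]=[C:3](/c1ccccc1)[CH:7]=[C:8]=O`, the trifluoromethyl member as `O=[C:8]1[CH:7]=[C:3](c2ccccc2)[C@@H:9]1C(F)(F)F>>O=[C:8]=[CH:7]/[C:3](c1ccccc1)=[CH:9]\C(F)(F)F`.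

What should the group on C9 do to the opening? The forecaster reasoned that electron density from the breaking bond would flow toward the developing ketene and leave C9 with carbanion-like character, a mistaken inference, since such a flow would leave C9 electron-poor. It expected the trifluoromethyl group to stabilise the supposed negative charge. It thought the dimethoxymethyl group would repel that charge with the lone pairs of its oxygen atoms. The forecaster concluded that the trifluoromethyl member would have the lower barrier. It also put a figure on the gap, reasoning that the group should matter less than the opening of the ring itself.

The level is ωB97M-V/def2-TZVP//B3LYP-D3(BJ)/def2-SVP in the gas phase and the energies are given in electronic energy, unless something else is named; a barrier is counted from the reactant at its lowest located minimum. The blind forecast that the trifluoromethyl member would have the lower barrier holds: the barrier in electronic energy above the reactant at its lowest located minimum at ωB97M-V/def2-TZVP//B3LYP-D3(BJ)/def2-SVP in the gas phase for the dimethoxymethyl member, 30.5 kcal/mol, is higher than that for the trifluoromethyl member, 27.1 kcal/mol. On the size of the gap, the blind forecast of 3.0 kcal/mol for the gap by which the trifluoromethyl member would lie below the other, both barriers taken in electronic energy above the reactant at its lowest located minimum at ωB97M-V/def2-TZVP//B3LYP-D3(BJ)/def2-SVP in the gas phase, came out 0.4 kcal/mol too small, which counts as a hit. With the group on C9 exchanged, the barrier in electronic energy above the reactant at its lowest located minimum at ωB97M-V/def2-TZVP//B3LYP-D3(BJ)/def2-SVP in the gas phase of the dimethoxymethyl member lies 3.4 kcal/mol above that of the trifluoromethyl member.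

What does the saddle point look like in each member? The bond orders are of Wiberg's kind, in the IAO basis, at B3LYP-D3(BJ)/def2-SVP, and the transition state is late in both members. The bond to ask about is the one that joins the varied carbon to the carbonyl carbon. In the calculation, C8-C9 at the transition state of the trifluoromethyl member, 2.21 Å, is longer than that bond at the transition state of the dimethoxymethyl member, 2.16 Å.

Where does the step end? Across the whole step, the computed energies show that the reaction energy in electronic energy between the separate, relaxed molecules of the two sides at ωB97M-V/def2-TZVP//B3LYP-D3(BJ)/def2-SVP in the gas phase for the trifluoromethyl member, 1.0 kcal/mol, is lower than that for the dimethoxymethyl member, 3.0 kcal/mol.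

How do the barriers read on the geometry calculations themselves? There, the barrier in electronic energy above the reactant at its lowest located minimum at B3LYP-D3(BJ)/def2-SVP in the gas phase for the trifluoromethyl member, 25.3 kcal/mol, is lower than that for the dimethoxymethyl member, 28.8 kcal/mol.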